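`c1ccc(O[C:7](/[CH:4]=[CH:8]\[CH:6]=[CH2:1])=[CH2:2])cc1>>c1ccc(O[C:7]2=[CH:4][CH:8]=[CH:6][CH2:1][CH2:2]2)cc1`

`Brc1ccc([C:7](/[CH:4]=[CH:8]\[CH:6]=[CH2:1])=[CH2:2])cc1>>Brc1ccc([C:7]2=[CH:4][CH:8]=[CH:6][CH2:1][CH2:2]2)cc1`

The pair shown is made of two reactions of a single class: from left to right as drawn, a 6 pi electrocyclic ring closure each time.

Between the two structures a single thing changes: the group on C7. The phenoxy member carries there an oxygen that leads to a phenyl ring; the 4-bromophenyl member carries a benzene ring bonded straight to C7 through one of its carbons, with bromine on the ring carbon opposite. On the left-hand side of each reaction stands an open chain of six carbons with three double bonds. On the right-hand side stands a six-membered ring with two double bonds. The bond changes are the same in both members. The methylene ends C1 and C2 share no bond on the left-hand side; on the right-hand side the new bond C1-C2 closes the ring. C1-C6, C4-C8 and C2-C7, drawn double on the left-hand side, each drops to a single bond. C6-C8 and C4-C7, drawn single on the left-hand side, each rises to a double bond. In both members and on both sides the changed group sits on C7, an atom whose bonds change, and C7 is next to C2, one end of the new bond.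

Lower means further towards the negative; at 1.0 kcal/mol or less apart, two reaction energies are too close to call; the same structures, those optimised in the gas phase, are used in both media; the reaction energies compared are electronic ones, from the single level B3LYP-D3(BJ)/def2-SVP; both reaction energies are defined alike: the difference between the reactant and the product, each at its lowest located minimum, with the left-hand side subtracted. The phenoxy member has a reaction energy of -19.0 kcal/mol in the gas phase, the 4-bromophenyl member one of -21.6 kcal/mol, so that the 4-bromophenyl member lies 2.6 kcal/mol lower. In a conductor-like polarizable continuum model of toluene the phenoxy member shows a reaction energy of -18.9 kcal/mol, the 4-bromophenyl member one of -21.6 kcal/mol, so that the 4-bromophenyl member lies 2.7 kcal/mol lower. On paper, the 4-bromophenyl member's reaction forwards and the phenoxy member's backwards add up to an exchange, whose energy is the 4-bromophenyl member's reaction energy less the phenoxy member's. From the gas phase to the conductor-like model of toluene, +0.1 kcal/mol is the shift of the phenoxy member's reaction energy and 0.0 kcal/mol that of the 4-bromophenyl member's; with its sign, the difference is -2.6 kcal/mol before and -2.7 kcal/mol after the change, 0.1 kcal/mol apart. For this class the count runs over 108 pairs, which draw on 88 reactions: by size, reaction energies shift by 0.2 kcal/mol in the median and differences change by 0.1 kcal/mol; eight in ten differences change by no more than 0.3 kcal/mol; for the 81 pairs that can be ranked in the gas phase, the ranking in the conductor-like model of toluene is the same in 77, reversed in none and too close to call in 4; that count includes this pair. Given a further pair from this class, no correction is applied: the difference in the gas phase is taken over in the conductor-like model of toluene, and eight times out of ten that misses by 0.3 kcal/mol or less; the lower member stays the lower in 77 of 81 pairs that can be ranked; for a single reaction energy the median shift is 0.2 kcal/mol, two times the difference's 0.1 kcal/mol or more; agreement between the two settings is counted; the accuracy of the continuum model is a separate matter. For this pair the rule is off by 0.1 kcal/mol, a miss within the 0.3 kcal/mol that covers eight pairs in ten; and the 4-bromophenyl member keeps the lower reaction energy from the gas phase to the conductor-like model of toluene.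

How often such an estimate holds was counted on some computed cases of the class; for further cases it may hold less often.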